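Question: in `CO[CH:3]=[C:1]=O.C[C:2](Cl)=[C:9]=O>>CO[C@H:3]1[C:1](=O)[C@@:2](C)(Cl)[C:9]1=O`, which bonds change between which atoms, and what does the calculation give for the barrier of this step?

Two new bonds have to be made: C3-C9 forms and C1-C2 forms. Two double bonds have to be reduced: C3-C1 drops to a single bond and C2-C9 drops to a single bond. As drawn, from left to right, this step is a [2+2] cycloaddition of two ketenes to a cyclobutane-1,3-dione.

The first molecule, `CO[CH:3]=[C:1]=O`, is methoxyketene. C3 is doubly bonded to C1, and C1 is doubly bonded to an oxygen. C3 carries a methoxy group and a hydrogen, and C1 carries nothing beyond its two double bonds. The second molecule, `C[C:2](Cl)=[C:9]=O`, is chloro(methyl)ketene. C2 is doubly bonded to C9, and C9 is doubly bonded to an oxygen. C2 carries a methyl group and a chlorine, and C9 carries nothing beyond its two double bonds.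

The new bonds cross between the two molecules. The substituted end of each ketene joins the central carbon of the other: C3 pairs with C9, and C2 pairs with C1. Both carbon-oxygen double bonds stay as drawn.

The product, `CO[C@H:3]1[C:1](=O)[C@@:2](C)(Cl)[C:9]1=O`, has a new four-membered ring of carbon atoms, running C3, C1, C2, C9 and back to C3. C1 and C9 stand opposite each other in it as ketone carbons. C3 now bears the methoxy group, its hydrogen and two ring bonds; C2 bears the methyl group, the chlorine and two ring bonds. Both are drawn as stereocentres with a defined configuration.

Counted from the separated molecules: electronic energies, gas phase, geometries from B3LYP-D3(BJ)/def2-SVP throughout. 4.3 kcal/mol at B3LYP-D3(BJ)/def2-SVP, 7.8 kcal/mol at B3LYP-D3(BJ)/def2-TZVP: this step's barrier moves by +3.5 kcal/mol between the two. Over 99 steps of the class, computed alike, that change has a median of +3.0 kcal/mol; its middle eight tenths run from +1.7 kcal/mol to +4.0 kcal/mol: this step lies inside that span. A next step of this class computed alike: its barrier at B3LYP-D3(BJ)/def2-SVP plus the class's median, give or take 1.3 kcal/mol, is what to expect at B3LYP-D3(BJ)/def2-TZVP: it held in eight of ten or more of these steps. Held against this step: the sum, 7.3 kcal/mol, lies 0.5 kcal/mol from the barrier at B3LYP-D3(BJ)/def2-TZVP, 7.8 kcal/mol: inside the allowance.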